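`[Pd+:4]<-1(<-[P:6](C)(CCC[P:3]1(C)C)C)[CH2:2][CH2:5]c1cccc2c1n(nc2-c1ccc(cc1)O)C1CCCC1`

The organic partner is an alkyl chain held on Pd4 through C2, with C5 next along, carrying H5 and an indazole ring; the ring nitrogen nearest C5 bears a cyclopentyl group, and the far ring carbon bears a hydroxyphenyl group. You asked: how much does it cost to move H5 onto the metal? Here is the step: `[Pd+:4]<-1(<-[P:6](C)(CCC[P:3]1(C)C)C)[CH2:2][CH2:5]c1cccc2c1n(nc2-c1ccc(cc1)O)C1CCCC1>>[PdH+:4]<-1<-2(<-[CH:5](=[CH2:2]2)c2c3n(C4CCCC4)nc(-c4ccc(cc4)O)c3ccc2)<-[P:3](C)(C)CCC[P:6]1(C)C`

What happens here is the loss of a beta hydrogen from a cationic palladium alkyl to the metal. The ligands on Pd4 at the start include bis(dimethylphosphino)propane. Geometries and energies were obtained with OrbMol v2, a neural network potential. The system is a cation with one charge, treated without a counterion. At the start H5 and C5 are held by Pd4 in an agostic contact, which the drawing omits. By the drawing, Pd4-H5 forms, and C5-H5 breaks; C5 joins Pd4 as part of the bound alkene. At the start C2 stands across Pd4 from P6, at the end the former H5 from P3, and no rearranged form was examined.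

A blind forecaster, given the drawing, the type of step and a note on the start, and no number, reasoned that the agostic hold left only a short motion, with no ligand to shed and no rotation needed, and that the electron-poor cationic metal pulled hard on that bond, which pointed to a small barrier. It judged that the hydride formed opposite P3, where strong donors facing each other weakened one another, and that the electron-rich chelating diphosphine gave less driving force than a weak nitrogen ligand set, while its wide bite crowded the plane around the incoming alkene. It therefore placed the hydride-alkene product above the agostic alkyl. The aryl on C5 offered some compensation through conjugation with the new double bond, but the forecaster thought the cyclopentyl group twisted the ring out of plane, limiting both that gain and the approach of C5 to the metal, and that the aryl-bearing alkene carbon held the metal more weakly than a simple terminal carbon. Since the step ran uphill on a flat surface, it reasoned that the saddle point came late, only a little above the product, with the metal-hydrogen distance almost fully formed and the bond from C5 to H5 substantially broken.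

Now the calculation. OrbMol v2 imitates ωB97M-V/def2-TZVPD; a small network taught at this level on similar steps corrected its electronic energies. The electronic energies contain no zero-point energy, while a hydrogen moves in this step. Barriers count from the first minimum, in gas-phase electronic energy. H5 reaches the metal after a climb of 5.0 kcal/mol to the saddle point. A single initial conformer stands behind the barrier. On the barrier the forecaster gave 7.0 kcal/mol, which is 2.0 kcal/mol too high. The second minimum sits 1.3 kcal/mol above the first. The guess for end minus start, 5.0 kcal/mol, ended up 3.7 kcal/mol too high.

Follow the moving hydrogen first. At the top Pd4-H5 is 1.59 Å, at the finish 1.57 Å. On Pd4-H5 at the transition state the forecaster said 1.60 Å, which is 0.01 Å too long. At the outset C5-H5 is 1.19 Å, at the top 1.68 Å. On C5-H5 at the saddle point the forecaster said 1.55 Å, which is 0.13 Å too short.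

Then read the frame around the metal, where the alkene takes shape. Pd4-C5 is 2.34 Å at the outset and 2.31 Å at the top. Pd4-C2 is 2.04 Å at the outset, 2.15 Å at the top and 2.32 Å at the finish. At the top C2-C5 stands at 1.41 Å; it is 1.50 Å at the outset and 1.37 Å at the finish. Pd4-P3 runs from 2.24 Å at the outset to 2.32 Å at the top and to 2.36 Å at the finish. Pd4-P6 goes from 2.35 Å through 2.28 Å at the top to 2.24 Å. At the top the angle C5-H5-Pd4 is 90°, at the finish 69°. Just this one step of the cycle was computed.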